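`C[Si](C)(C)[C:9](=[O:1])[CH:6]=[C:7]=[O:4].C[C:2]#[CH:8]>>C[Si](C)(C)[c:9]1[o:1][cH:8][c:2](C)[c:7](=[O:4])[cH:6]1`

`C[Si](C)(C)[C:9](=[O:1])[CH:6]=[C:7]=[O:4].CO[C:2]#[CH:8]>>CO[c:2]1[c:7](=[O:4])[cH:6][c:9]([Si](C)(C)C)[o:1][cH:8]1`

One class holds both reactions shown: taken from left to right as drawn, either one is a [4+2] cycloaddition of an alpha-oxoketene with an alkyne to a 4H-pyran-4-one.

The single change between the two reactions lies in the alkyne: the methyl member carries a methyl group on C2, and the methoxy member carries a methoxy group there, bound to C2 through its oxygen atom. On the left-hand side of each reaction stand two molecules. One is common to both members: an alpha-oxoketene in which C9 bears a trimethylsilyl group and the carbonyl oxygen O1, C6 bears a hydrogen atom, and C7 carries O4 as the ketene end. The other is the alkyne, with C8 and C2 joined by the triple bond, a hydrogen atom on C8 and the varied group on C2. On the right-hand side of each stands one molecule, a six-membered ring of O1, C8, C2, C7, C6 and C9. In both members O1-C8 and C7-C2 are the new bonds, and they close the ring. No pair of atoms bonded on the left-hand side is parted on the right-hand side. C9-C6 rises to a double bond, O1-C9 and C6-C7 each drop to a single bond, and C8-C2 drops to a double bond. The varied group stands on C2, an atom whose bonds change, on both sides: at the triple bond in the alkyne, and between C7 and C8 in the ring.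

For both members the reaction energy is taken between the separate, relaxed molecules of the two sides, right-hand side less left-hand side; which member has the lower, that is the more negative, reaction energy is said only for differences above 1.0 kcal/mol; the four numbers rest on the structures optimised in the gas phase; what is compared throughout is the electronic reaction energy at B3LYP-D3(BJ)/def2-SVP.

Taken in the gas phase, the reaction energy is -66.7 kcal/mol in the methyl member's case and -70.6 kcal/mol in the methoxy member's: a difference of 3.9 kcal/mol, and the methoxy member lies lower.

The methyl member's reaction energy in a conductor-like polarizable continuum model of acetonitrile amounts to -65.5 kcal/mol, the methoxy member's to -71.0 kcal/mol: a difference of 5.5 kcal/mol, and the methoxy member lies lower.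

The methoxy member's reaction energy less the methyl member's equals the energy of an exchange on paper, in which the methoxy member's reaction runs forwards and the methyl member's backwards.

The shifts from the gas phase to the conductor-like model of acetonitrile are +1.2 kcal/mol (the methyl member) and -0.4 kcal/mol (the methoxy member); that takes the difference from -3.9 kcal/mol to -5.5 kcal/mol: a change of 1.6 kcal/mol.

In this class, where 333 pairs of 229 reactions are counted, signs aside, the median is 0.9 kcal/mol for a reaction energy's shift and 0.4 kcal/mol for a difference's change, and 1.1 kcal/mol bounds the change in eight pairs out of ten; for the 217 pairs that can be ranked in the gas phase, the ranking in the conductor-like model of acetonitrile is the same in 196, reversed in 1 and too close to call in 20; that count includes this pair.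

If the pair is a new one of this class, take the difference in the conductor-like model of acetonitrile to be its value in the gas phase: within 1.1 kcal/mol of that value eight times out of ten; the ranking is kept in 196 of 217 ranked pairs; single reaction energies are shifted at least twice as much, 0.9 kcal/mol against 0.4 kcal/mol in the median; the counts compare one setting with the other and give no verdict on the continuum model.

In this pair the difference changes by 1.6 kcal/mol, outside the rule's 1.1 kcal/mol; and the methoxy member keeps the lower reaction energy from the gas phase to the conductor-like model of acetonitrile.

How often such an estimate holds was counted on some computed cases of the class; for further cases it may hold less often.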